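The bonds that have to be made and broken are read off the reaction as drawn: `C[C:4]#[N+:3][S-:7].CCN(C)[C:9]#[N:6]>>CCN(C)[c:9]1[s:7][n:3][c:4](C)[n:6]1`. As drawn, from left to right, this step is a 1,3-dipolar cycloaddition of a nitrile sulfide to a cyano group. Two bonds form, C4-N6 and S7-C9. The new bond C4-N6 joins the carbon end of the nitrile sulfide to the nitrogen end of the cyano group, and the new bond S7-C9 joins the sulfur end of the nitrile sulfide to the cyano carbon. No bond is drawn as breaking outright, and neither molecule sheds an atom. On the reactant side, C4-N3 and N6-C9 are drawn as triple bonds; on the product side, both are bonds of the ring. The left-hand molecule is a small dipole, with a formal positive charge on N3 and a formal negative charge on S7, and it carries a methyl group on C4. The second molecule is a dialkyl cyanamide: C9 bears an amino nitrogen with an ethyl and a methyl group, and N6 is a terminal nitrogen. The product is a single neutral molecule, a thiadiazole, with no formal charge on any atom. Its one ring is five-membered and holds one sulfur, two nitrogen and two carbon atoms. The two reaction energies told here are taken between the separate, relaxed molecules of the two sides, as the product side's energy less the reactant side's; energies, geometries and harmonic frequencies alike come from B3LYP-D3(BJ)/def2-SVP, gas phase; throughout this class two molecules become one. The correction of this step is +3.9 kcal/mol: its reaction energy is -61.0 kcal/mol in electronic energy and -57.1 kcal/mol with zero-point energy. The correction is a change in zero-point energy, the energy that every vibration keeps even at absolute zero: where two molecules join, part of their translation and rotation turns into new vibrations, which add to the product side's zero-point energy. Across all classes, over 22,029 computed steps in which two molecules become one (none larger than 28 non-hydrogen atoms), the median of the corrections is +4.5 kcal/mol and four in five fall between +3.4 kcal/mol and +5.6 kcal/mol; without a class to go by, the estimate is the electronic reaction energy plus 4.5 kcal/mol, give or take 1.1 kcal/mol. That count is mostly of cycloadditions, though, and a whole class of any kind can lie outside its margin. In this one class 61 steps are counted: median correction +3.7 kcal/mol, four fifths of them between +3.4 kcal/mol and +4.9 kcal/mol; this step lies inside that range. The class's rule gives a further step's reaction energy with zero-point energy as its electronic reaction energy plus 3.7 kcal/mol, give or take 1.2 kcal/mol (how far that range reaches from its median); the two margins come from how far the corrections scatter; the error of the level itself is in neither. Here the rule by the count of molecules yields -56.5 kcal/mol and the calculation -57.1 kcal/mol: a gap of 0.6 kcal/mol, inside that rule's margin of 1.1 kcal/mol. With the class known, -61.0 kcal/mol plus 3.7 kcal/mol comes to -57.3 kcal/mol, which leaves 0.2 kcal/mol to the computed -57.1 kcal/mol, inside the class's margin of 1.2 kcal/mol; of the two the class's rule lands nearer.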